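`C[C:1](C)=[C:5](O)[NH:9][C:3](N)=O`

With C3-C1 to be made and N9-C3 to be broken in `C[C:1](C)=[C:5](O)[NH:9][C:3](N)=O>>[H]/[N:9]=[C:5](\O)[C:1](C)(C)[C:3](N)=O`, what kind of step is this, and how high is its barrier?

What is called its class here: steps of two public data sets, computed anew, whose bonds form, break and change in order between the same elements and in the same pattern as this one's.

The reactant, `C[C:1](C)=[C:5](O)[NH:9][C:3](N)=O`, is a urea with a substituent on one nitrogen. That nitrogen, N9, bears one hydrogen and links two carbons, C3 and C5. C3 is the carbonyl carbon of the urea: it carries a doubly bonded oxygen and an amino group. C5 is an enol carbon: it carries a hydroxyl group and is double-bonded to C1. C1 carries two methyl groups and no hydrogen. C1 and C3 are not bonded in the reactant; the chain C1, C5, N9, C3 links them over three bonds.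

The step carries C3, with its oxygen and its amino group, from N9 to C1. One bond forms, C3-C1, and one breaks, N9-C3. Two further bonds change order: N9-C5 rises to a double bond and C5-C1 drops to a single bond. No hydrogen changes place, and no atom leaves the molecule. At the saddle point, the reacting atoms C1, C5, N9 and C3 form a ring of four atoms.

In the product, `[H]/[N:9]=[C:5](\O)[C:1](C)(C)[C:3](N)=O`, C1 bears four carbons: its two methyl groups, C5 and C3. C3 is now the carbonyl carbon of a primary amide, and C5 bears its hydroxyl group and a double bond to N9, which keeps its one hydrogen.

Electronic energies in the gas phase, barriers from the minimum at the reactant end of the path; both levels on geometries from B3LYP-D3(BJ)/def2-SVP.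

The barrier of this step: 58.5 kcal/mol at M06-2X/def2-TZVP; 56.3 kcal/mol at ωB97M-V/def2-TZVP; the move, -2.2 kcal/mol.

Eight of ten of the 196 steps of its class computed alike show a move between -2.2 kcal/mol and 0.0 kcal/mol, with a median of -1.6 kcal/mol: this step lies at the lower edge of that span.

What to allow for on a next step of this class computed alike: 1.6 kcal/mol around the barrier at M06-2X/def2-TZVP with the class's median added, as in eight of ten or more of these steps.

This step's own sum, 56.9 kcal/mol, misses its barrier at ωB97M-V/def2-TZVP by 0.6 kcal/mol: within the allowance; without the median added the miss is 2.2 kcal/mol; this step is itself among the 196 steps counted.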